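`c1ccc([C:7]2=[CH:2][C@@H:8]3O[C@H:4]2[CH:3]=[CH:1]3)nc1>>[CH:1]#[CH:3].c1ccc(-[c:7]2[cH:4]o[cH:8][cH:2]2)nc1`

`c1coc([C:7]2=[CH:2][C@H:8]3O[C@@H:4]2[CH:3]=[CH:1]3)c1>>[CH:1]#[CH:3].c1coc(-[c:7]2[cH:4]o[cH:8][cH:2]2)c1`

Read from left to right, both reactions drawn here are of one class: each is a retro-Diels-Alder loss of an alkyne from a 7-oxanorbornadiene to a furan.

What stays the same in both reactions is the core: a ring of six carbons, C4, C3, C1, C8, C2 and C7, with one oxygen bridging C4 and C8. C1-C3 and C7-C2 are drawn as its two double bonds. In the 2-pyridyl member and the 2-furyl member alike, two bonds break, C4-C3 and C8-C1, and no bond forms between atoms that were apart. C1 and C3 leave as acetylene, with C1-C3 drawn as a triple bond. C4, C7, C2, C8 and the oxygen remain as a five-membered ring, the furan. In that ring, C4-C7 and C2-C8 each rise to a double bond, and C7-C2 drops to a single bond.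

One group is changed, and it is the group on C7. The 2-pyridyl member carries a 2-pyridyl group, joined through the carbon next to the ring nitrogen. The 2-furyl member carries a 2-furyl group, joined through the carbon next to the ring oxygen. C7 is neither end of a breaking bond. It is bonded to C4, which loses C4-C3, and lies two bonds from C8 by way of C2. In each furan product, the group remains on C7.

The kind of energy and the level stay the same throughout: electronic energy, at B3LYP-D3(BJ)/def2-SVP; no lower barrier is named where the two lie within 1.0 kcal/mol; for either member a barrier is the height above the reactant at its lowest located minimum; the energies in both media rest on the geometries optimised in the gas phase. In the gas phase the calculation gives 36.6 kcal/mol for the 2-pyridyl member and 37.9 kcal/mol for the 2-furyl member: the two lie 1.3 kcal/mol apart, and the 2-pyridyl member has the lower barrier. The 2-pyridyl member comes to a barrier of 36.8 kcal/mol in a conductor-like polarizable continuum model of toluene, the 2-furyl member to one of 38.1 kcal/mol; between the two lies a gap of 1.3 kcal/mol, the 2-pyridyl member being the lower. The 2-pyridyl member's barrier moves by +0.2 kcal/mol from the gas phase to the conductor-like model of toluene, the 2-furyl member's by +0.2 kcal/mol; the gap, the 2-furyl member's barrier less the 2-pyridyl member's, stays at +1.3 kcal/mol: no move, to the tenth. Among 202 counted pairs that 157 reactions of the class form, the sizes of the moves have these medians: 0.1 kcal/mol for a barrier, 0.1 kcal/mol for a gap; for eight of ten gaps the move is 0.2 kcal/mol or less; the order that is called in the gas phase, in 95 pairs, stands in the conductor-like model of toluene in 93, is turned round in none and is too close to call in 2; this pair is one of those counted. With a further pair of the class in view, the gap in the gas phase stands for the gap in the conductor-like model of toluene, give or take 0.2 kcal/mol in eight cases of ten; the barriers themselves move no further in this class: 0.1 kcal/mol in the median against 0.1 kcal/mol; the 0.2 kcal/mol comes from the spread of the gaps' moves and holds nothing of the error of the continuum model. With 0.0 kcal/mol, the move of this pair's gap lies within the 0.2 kcal/mol that eight of ten keep; the order of the two holds, with the 2-pyridyl member the lower in the gas phase as in the conductor-like model of toluene.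

How often such an estimate holds was counted on some computed cases of the class; for further cases it may hold less often.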